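The pincer stays on the metal on both sides of the step. The carbon monoxide stays as well, along with the second hydride on the ruthenium. The isopropyl group and the far cyclopropane-fused ketone ride along untouched. I draw the step now. `CC(C)[C@H](CC[C:5](C)=[O:6])[C@@H]1[C@H]2CCC(=O)[C@H]21.[RuH2:4]<-1<-2(<-[C-]#[O+])<-[P](C)(CC[NH:1]2CC[P]1(C)C)C>>CC(C)[C@H](CC[C@@H:5](C)[O-:6])[C@@H]1[C@H]2CCC(=O)[C@H]21.[RuH+:4]<-1<-2(<-[P](C)(CC[NH:1]2CC[P]1(C)C)C)<-[C-]#[O+]`. What happens here is the shift of a hydride from a pincer complex of ruthenium to a carbonyl group, as far as the ion pair. I read the metal next. In the starting complex Ru4 bears carbon monoxide and an amine pincer with two dimethylphosphino arms. Ru4 also carries H4, and H1 sits on N1. The two molecules make up one complex at the start. The source of both geometries and energies is the neural network potential OrbMol v2. I keep my eye on the carbonyl carbon C5 and its oxygen O6. In the drawing C5-H4 forms while Ru4-H4 breaks.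

The forecaster was given the structures, the type of step, the method and a remark on the start, and no number. The forecaster judged H4 unusually loose and hydridic, with one strong donor set against another across the metal, and it reasoned that the small dimethylphosphino arms left the ketone an easy approach. It expected H1 to hydrogen-bond to O6 from the outset, and more strongly as O6 gained negative charge, which would ease the saddle point and hold the alkoxide against the cation. It judged C5 a plain aliphatic ketone carbon, only moderately electrophilic, and it predicted a modest barrier rather than a negligible one. It treated the distant fused ketone and the isopropyl group as bystanders. It weighed the cost of separating charge in the gas phase and the open site on the five-coordinate metal against the attraction within the contact pair, and it settled on mild endothermicity. It then reasoned towards a somewhat late saddle point, with C5-H4 well shortened and Ru4-H4 stretched only modestly.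

Now the calculation. I follow the moving hydride first. C5-H4 is 1.61 Å at the saddle point, and Ru4-H4 reads 1.76 Å in the transition structure. At the transition state the angle Ru4-H4-C5 comes to 141°. I check the carbonyl. At the transition state O6-C5 reads 1.25 Å. I turn to the amine side. O6···H1 is 2.04 Å at the saddle, and N1-H1 stands at 1.03 Å at the saddle point. The angle N1-H1-O6 is 144° at the saddle. Ru4-N1 measures 2.18 Å at the transition state. No bond lengths are given for the start and the end, as too few were checked. I look at the final form. At the end H4 still bridges to Ru4, a contact that is not drawn. At the end H1 is still on N1 and holds O6, and the two ions lie together as a pair.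

Energies come next. OrbMol v2 imitates ωB97M-V/def2-TZVPD; a small network taught at this level on like steps corrected its electronic energies. Electronic energies hold no zero-point energy, and a hydrogen moves in this step. Gas-phase electronic energy is meant, measured from the first minimum. The path passes through a saddle point 12.0 kcal/mol above the start. The start is one located arrangement of the partners, in one conformer, which need not be the lowest. Counted from the start, the final form is 8.5 kcal/mol higher. That leaves a barrier that comes to 3.5 kcal/mol for the way back.

Now I score the forecast. The guess for the barrier, 10.0 kcal/mol, was 2.0 kcal/mol too low. The forecast of 5.0 kcal/mol for the end minus the start came out 3.5 kcal/mol too low. For C5-H4 at the saddle the guess was 1.62 Å, 0.01 Å too long. The forecast of 1.84 Å for Ru4-H4 at the saddle came out 0.08 Å too long.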